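I start with what is drawn: `C[C:9](=O)[CH:3](O)/[C:7](C)=[CH:1]/C>>C[C:9](=O)[CH:1](C)/[C:7](C)=[CH:3]\O`. C3 carries a hydroxyl group. C3 is also bonded to C9, the carbonyl carbon of an acetyl group. Next to C3 stands C7, which carries a methyl group. C7 is double-bonded to C1, and C1 carries a methyl group too. On the right, C9 sits on C1, and C3 with its hydroxyl group is an end of the double bond. So C9-C3 breaks and C1-C9 forms. C7-C3 rises to a double bond. C1-C7 drops to a single bond. The acetyl group moves from C3 to C1, and the reacting atoms of the transition state form a ring of four atoms. That is my map of the bonds.

Next I turn to what one would expect from these structures. The forecaster reasoned that C9 would have to bridge the two ends of the allyl unit. The forecaster argued that the oxygen lone pair on C3 should ease the loosening of C9-C3. The forecaster assumed that the acetyl fragment could carry charge during the stretch. It concluded that the shift would be costly even so. It reasoned that the leaving side was the better stabilized one, so C9-C3 should stretch ahead of the forming C1-C9. The new bond would close in a second, later phase of motion, giving a path in two stages. The transition state should stand midway between the two structures.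

Now I follow the calculated path from the reactant end. Barriers are counted from the minimum at the reactant end of the path; unless something else is named they are given in electronic energy, in the gas phase, at B3LYP-D3(BJ)/def2-SVP. Also, by bond order is meant the Wiberg bond order in the IAO basis.

My eye goes to C1-C9 and C9-C3. 3% into the stretch of the path in which the bonds change, the electronic energy at B3LYP-D3(BJ)/def2-SVP in the gas phase stands at 25.5 kcal/mol above the minimum at the reactant end of the path; C1-C9 is 2.60 Å long (bond order 0.05), C9-C3 is 1.63 Å long (0.85).

Where does the transition state lie? The transition state lies at 54% of the stretch of the path in which the bonds change. The blind forecast that the transition state would be central holds: judged by how far the bond changes have come, the transition state is central.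

How high is that saddle point? The path shows a barrier in electronic energy above the minimum at the reactant end of the path at B3LYP-D3(BJ)/def2-SVP in the gas phase that comes to 57.5 kcal/mol. Beside it stands a barrier in electronic energy above the minimum at the reactant end of the path at ωB97M-V/def2-TZVP//B3LYP-D3(BJ)/def2-SVP in the gas phase that comes to 62.4 kcal/mol. On the height, the blind forecast of 38.0 kcal/mol for the barrier in electronic energy above the minimum at the reactant end of the path at B3LYP-D3(BJ)/def2-SVP in the gas phase lies 19.5 kcal/mol under the calculated value.

Do the two bonds change together or one after the other? C9-C3 reaches half of its change at 42% of the stretch of the path in which the bonds change, and C1-C9 reaches half of its change at 64% of that stretch. C9-C3 is further along than C1-C9 at the transition state. As to the sequence, the blind forecast that C9-C3 would change before C1-C9 along the path holds: along the path C9-C3 changes before C1-C9. For the shape of the path, the forecast that the path would run in two stages does not hold: the path has a single stage.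

I return to C1-C9 and C9-C3. 54% into the stretch of the path in which the bonds change, the electronic energy at B3LYP-D3(BJ)/def2-SVP in the gas phase stands at 57.5 kcal/mol above the minimum at the reactant end of the path; C1-C9 is 2.15 Å long (bond order 0.32), C9-C3 is 2.16 Å long (0.32). The point at 54% of that stretch is not the path's end: its energy stands 59.9 kcal/mol above the minimum at the product end of the path. Next comes a reaction energy of -2.4 kcal/mol in electronic energy between the minima at the two ends of the path at B3LYP-D3(BJ)/def2-SVP in the gas phase.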